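Take the left side of this drawing: `FC(F)(F)O[C@@H:9]1[CH:7]=[CH:2][CH:4]=[CH:6]1>>FC(F)(F)O[C:9]1=[CH:7][CH:2]=[CH:4][CH2:6]1`. The ring has five carbons and two double bonds. One saturated carbon, C9, closes it, and that carbon carries two things: the trifluoromethoxy group, joined through its oxygen, and the hydrogen H9. Its ring neighbours are C7 and C6, and each of them is the end of a double bond, C7 to C2 on one side and C6 to C4 on the other. C2 and C4 are the two middle carbons of the diene, joined by a single bond. These four ring carbons carry one hydrogen each and nothing else. So the only substituent on the ring stands on the very carbon that holds H9.

Now the right side. The oxygen group is still on C9, but C9 no longer holds H9 and stands in a double bond, while C6 carries two hydrogens, the former H9 among them. H9 has therefore gone from C9 to the next ring carbon, C6, and no other molecule is drawn to carry it. Bond by bond: H9-C9 breaks and H9-C6 forms. C9-C7 rises to a double bond, and C2-C4 rises to a double bond as well. C7-C2 drops to a single bond, and C4-C6 drops to a single bond too. The ring bond joining the carbon that gives up the hydrogen to the carbon that takes it is single on both sides. The product is again a ring with five carbons and two double bonds, with the oxygen group now on one of the double-bond carbons. How high is the barrier for H9 between C9 and C6?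

No structure was relaxed in a solvent: each number there rests on single points at the gas-phase geometries and is set against the gas phase; energies are electronic, at B3LYP-D3(BJ)/def2-SVP, the barrier counted from the minimum at the reactant end of the path; 0.5 kcal/mol or less counts as about the same. The calculation gives a barrier of 25.5 kcal/mol in the gas phase. With the conductor-like model, acetonitrile raises the barrier by 0.1 kcal/mol; toluene raises it by 0.1 kcal/mol: both count as about the same as in the gas phase. With SMD, acetonitrile lowers the barrier by 0.2 kcal/mol; toluene lowers it by 0.1 kcal/mol: both count as about the same as in the gas phase. Which of the two continuum models is used, the conductor-like one or SMD, moves the barrier by no more than 0.5 kcal/mol for either solvent. By charge is meant the IAO charge. The named atoms are the ring carbons C9, C7, C2, C4 and C6 and the hydrogen H9: at them H9-C9 breaks, H9-C6 forms, C9-C7 and C2-C4 rise to double bonds, and C7-C2 and C4-C6 drop to single bonds. At the transition state the named atoms bear 0.31 e more charge, signs aside, than at the reactant end of the path. In every 100 steps computed alike whose named atoms bear over 0.10 e more charge, signs aside, at the transition state, acetonitrile in the conductor-like model lowers the barrier in 64, raises it in 16 and leaves it about the same in 20: this step belongs to the 20 with about the same barrier; in SMD acetonitrile leaves this step's barrier about the same.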